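`Fc1ccc([N:2]=[N+:8]=[N-:5])cc1.[CH2:1]=[CH2:4]`

The ring of atoms in which the bonds change has five members at the saddle point: N2, N8, N5, C4 and C1, in the reaction `Fc1ccc([N:2]=[N+:8]=[N-:5])cc1.[CH2:1]=[CH2:4]>>Fc1ccc([N:2]2[N:8]=[N:5][CH2:4][CH2:1]2)cc1`. As drawn, from left to right, this step is a 1,3-dipolar cycloaddition of an azide to an alkene.

Reading the drawing, N2 and N5 are the two ends of the azide chain, and N2 is the nitrogen bound to the benzene ring that carries fluorine. C1 and C4 are the two carbons of the alkene. Two bonds form, N2-C1 and N5-C4. C1-C4 drops to a single bond, and so does N2-N8.

The saddle point and the minima on both sides were optimised at B3LYP-D3(BJ)/def2-SVP, and every other level here is a single point on those geometries. How high is the saddle point, and how far does that number differ from level to level on these structures?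

Start with the level of the geometry. Here the level is B3LYP-D3(BJ)/def2-SVP in the gas phase, energies are told in electronic energy and a barrier is measured from the separated molecules, save where something else is named. The calculation finds a barrier of 13.1 kcal/mol at B3LYP-D3(BJ)/def2-SVP in the gas phase, in electronic energy, above the separated molecules.

What comes out when the basis set alone is changed? That single point carries a barrier of 11.2 kcal/mol at B3LYP-D3(BJ)/6-31G(d)//B3LYP-D3(BJ)/def2-SVP in the gas phase, in electronic energy, above the separated molecules.

And with other functionals? The next one brings a barrier of 18.3 kcal/mol at M06-2X/6-311+G(d,p)//B3LYP-D3(BJ)/def2-SVP in the gas phase, in electronic energy, above the separated molecules. A further functional is used with two basis sets, and the first of them yields a barrier of 18.1 kcal/mol at ωB97X-D/6-311+G(d,p)//B3LYP-D3(BJ)/def2-SVP in the gas phase, in electronic energy, above the separated molecules. The second of them yields a barrier of 20.5 kcal/mol at ωB97X-D/def2-TZVP//B3LYP-D3(BJ)/def2-SVP in the gas phase, in electronic energy, above the separated molecules. The remaining single point carries a barrier of 19.1 kcal/mol at ωB97M-V/def2-TZVP//B3LYP-D3(BJ)/def2-SVP in the gas phase, in electronic energy, above the separated molecules.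

What of the far end of the path, the product `Fc1ccc(N2CCN=N2)cc1`? Its level of origin assigns the step a -29.1 kcal/mol reaction energy at B3LYP-D3(BJ)/def2-SVP in the gas phase, in electronic energy, between the separate, relaxed molecules of the two sides. The changed basis set brings a -31.4 kcal/mol reaction energy at B3LYP-D3(BJ)/6-31G(d)//B3LYP-D3(BJ)/def2-SVP in the gas phase, in electronic energy, between the separate, relaxed molecules of the two sides. The next functional carries a -32.0 kcal/mol reaction energy at M06-2X/6-311+G(d,p)//B3LYP-D3(BJ)/def2-SVP in the gas phase, in electronic energy, between the separate, relaxed molecules of the two sides. The pair of basis sets then yields a -32.3 kcal/mol reaction energy at ωB97X-D/6-311+G(d,p)//B3LYP-D3(BJ)/def2-SVP in the gas phase, in electronic energy, between the separate, relaxed molecules of the two sides. Its second member yields a -29.7 kcal/mol reaction energy at ωB97X-D/def2-TZVP//B3LYP-D3(BJ)/def2-SVP in the gas phase, in electronic energy, between the separate, relaxed molecules of the two sides. The remaining single point carries a -31.0 kcal/mol reaction energy at ωB97M-V/def2-TZVP//B3LYP-D3(BJ)/def2-SVP in the gas phase, in electronic energy, between the separate, relaxed molecules of the two sides.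

How far does each barrier stand from the one at the level of the geometry? Take the levels in the same sequence. For the change of basis set, in electronic energy in the gas phase, the change from B3LYP-D3(BJ)/def2-SVP to B3LYP-D3(BJ)/6-31G(d)//B3LYP-D3(BJ)/def2-SVP lowers the barrier, counted from the separated molecules, by 1.9 kcal/mol. For the next functional, in electronic energy in the gas phase, the change from B3LYP-D3(BJ)/def2-SVP to M06-2X/6-311+G(d,p)//B3LYP-D3(BJ)/def2-SVP raises the barrier, counted from the separated molecules, by 5.2 kcal/mol. For the functional with two basis sets, in electronic energy in the gas phase, the change from B3LYP-D3(BJ)/def2-SVP to ωB97X-D/6-311+G(d,p)//B3LYP-D3(BJ)/def2-SVP raises the barrier, counted from the separated molecules, by 5.0 kcal/mol. With its second basis set, in electronic energy in the gas phase, the change from B3LYP-D3(BJ)/def2-SVP to ωB97X-D/def2-TZVP//B3LYP-D3(BJ)/def2-SVP raises the barrier, counted from the separated molecules, by 7.4 kcal/mol. For the remaining single point, in electronic energy in the gas phase, the change from B3LYP-D3(BJ)/def2-SVP to ωB97M-V/def2-TZVP//B3LYP-D3(BJ)/def2-SVP raises the barrier, counted from the separated molecules, by 6.0 kcal/mol.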